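The forecaster had the drawn structures, the list of bonds that change, and nothing else: no geometry, no energy, no bond order. What could be seen is this. The starting material `[H]/[N:8]=[CH:3]/OC[C:2](O)([OH:7])[C:5](=O)O` carries an imine end, N8 doubly bonded to C3, joined through an ether oxygen and a methylene group to C2. C2 bears two hydroxyl groups and the carboxyl carbon C5. One of these hydroxyl groups is O7 with its hydrogen H7. In the product `[NH2:8][CH:3](OC[C:2](=[O:7])O)[C:5](=O)O` the carboxyl group sits on C3, the nitrogen is an amine, and C2 is the carbon of a second carboxylic acid. On the drawing, C3-C5 forms and N8-H7 forms. C5-C2 breaks and O7-H7 breaks. C2-O7 rises to a double bond, and C3-N8 drops to a single bond. The whole step, with labels, is `[H]/[N:8]=[CH:3]/OC[C:2](O)([OH:7])[C:5](=O)O>>O=[C:5](O)[CH:3](OC[C:2](O)=[O:7])[NH2:8]`. The atoms C3, N8, H7, O7, C2 and C5 make up a ring of six reacting atoms.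

From this the forecaster reasoned that the carboxyl group would migrate while the proton is handed over, all in one cyclic event. It reasoned that a new carbonyl at C2 and a new amine at N8 should help the step along. The forecaster thought that cutting one carbon-carbon bond and making another would still be costly, since the proton relay was the only push it could name. It expected the ring to have to keep the migrating carbon close to both partners while the proton is in flight, and so it expected a high barrier. For the proton, the forecaster pictured H7 roughly midway between O7 and N8. It expected the old bond to oxygen to be only slightly stretched, and it expected the new bond to nitrogen to be a little the longer of the two. The forecaster judged that bond making and bond breaking would be in balance and that the energy released would be small, so it expected a central transition state.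

Now to the optimised saddle point, starting with the proton. At the outset the hydroxyl group has an O7-H7 distance of 0.99 Å at the reactant end of the path. At the top of the path the calculation finds an O7-H7 distance of 1.54 Å at the transition state. On this bond, the forecast of 1.20 Å for O7-H7 came out 0.34 Å too short. On the nitrogen side the structure has an N8-H7 distance of 1.08 Å, and the finished amine shows an N8-H7 distance of 1.02 Å at the product end of the path. The blind forecast of 1.25 Å for N8-H7 at the transition state came out 0.17 Å too long.

The carbon skeleton comes next. The starting material has a C5-C2 distance of 1.55 Å at the reactant end of the path, and the saddle point has a C5-C2 distance of 2.03 Å at the transition state. The new bond shows a C3-C5 distance of 2.30 Å, against a C3-C5 distance of 1.54 Å at the product end of the path.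

Lengths say only part of it, and bond orders help here; the bond orders are of Wiberg's kind, in the IAO basis and the charges are IAO charges, at B3LYP-D3(BJ)/def2-SVP. For the proton transfer, O7-H7 has made 76% of its change in bond order at the transition state, and N8-H7 has made 75% of its change in bond order. For the two carbon-carbon bonds, C5-C2 has made 53% of its change in bond order, and C3-C5 has made 23% of its change in bond order. Between the proton and the new carbon-carbon bond, at the transition state, C3-C5 is less advanced than N8-H7, and along the path N8-H7 changes before C3-C5. As for the course as a whole, along the path the bonds change in one stage. Over the set, on average the four forming and breaking bonds stand at 57% of their change in bond order at the transition state. Concerning where the saddle point lies, the blind forecast that the transition state would be central holds: the saddle point is central.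

What remains is the energy. For what comes now, energies are given in electronic energy at M06-2X/def2-TZVP//B3LYP-D3(BJ)/def2-SVP in the gas phase, unless something else is named, and a barrier is counted from the minimum at the reactant end of the path. The product side comes out with a -11.7 kcal/mol reaction energy in electronic energy between the minima at the two ends of the path at M06-2X/def2-TZVP//B3LYP-D3(BJ)/def2-SVP in the gas phase. The height of the climb was checked with three functionals: keeping the structures of the saddle point and of the minima on both sides as B3LYP-D3(BJ)/def2-SVP gave them, the barrier in electronic energy above the minimum at the reactant end of the path in the gas phase is 46.7 kcal/mol at B3LYP-D3(BJ)/def2-SVP, 52.2 kcal/mol at ωB97M-V/def2-TZVP and 53.5 kcal/mol at M06-2X/def2-TZVP. For that last value, the blind forecast of 38.0 kcal/mol for the barrier in electronic energy above the minimum at the reactant end of the path at M06-2X/def2-TZVP//B3LYP-D3(BJ)/def2-SVP in the gas phase came out 15.5 kcal/mol too low.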